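What can be read off the drawing before any number is asked for? The reactant `C[C@@H]1[C:1](=[O:2])[CH2:6][NH:3]1` is a four-membered ring. C1 is the carbonyl carbon and carries O2. C6 is its ring neighbour, a methylene carbon that bears H6 and is bonded to the amine nitrogen N3. The third ring carbon carries a methyl group and joins N3 to C1. In the product `C[C@@H]1[C@H:1]([O-:2])[CH+:6][NH:3]1` the hydrogen sits on the other carbon: C6-H6 breaks and C1-H6 forms. O2 is drawn with a negative charge and C6 with a positive one, next to N3. The three reacting atoms C1, C6 and H6 make a ring of three at the transition state.

What would one guess from this alone? The forecaster reasoned that a neutral molecule has to separate charge here with nothing around it to help. It expected the product to lie high above the reactant, so the transition state should be reached only after extensive geometric change. The forecaster argued that the hydrogen would have to bridge two adjacent carbons of a small ring at an acute angle, and it reasoned that this would add to the cost. In the forecaster's view neither the donor bond at C6 nor the acceptor carbon C1 would be well prepared for the transfer. On the sequence, the forecaster pictured the hydrogen being loosened from C6 while the nitrogen lone pair would begin to support the growing positive charge, and it expected the new bond to C1 to take shape only then. The forecaster held that both changes would pass through one bridged transition state with no intermediate.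

Before the path can be followed, two conventions have to be known. On energies, what follows is electronic energy at B3LYP-D3(BJ)/def2-SVP in the gas phase wherever nothing else is named, with each barrier counted from the minimum at the reactant end of the path. On the bonds, by bond order is meant the Wiberg bond order in the IAO basis, by charge the IAO charge.

Where does H6 stand near the start of the stretch, and what has been paid there? The calculation gives that at 21% of the stretch of the path in which the bonds change the electronic energy at B3LYP-D3(BJ)/def2-SVP in the gas phase is 24.7 kcal/mol above the minimum at the reactant end of the path, with C1-H6 at 1.65 Å (bond order 0.10), C6-H6 at 1.19 Å (0.78).

The next thing to look at is the top of the profile, again with the two distances from H6 to its carbon partners. There at 75% of that stretch the energy is 51.6 kcal/mol, with C1-H6 at 1.24 Å (bond order 0.60), C6-H6 at 1.71 Å (0.23).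

How high is the climb as a whole? The calculation gives a barrier of 51.6 kcal/mol in electronic energy above the minimum at the reactant end of the path at B3LYP-D3(BJ)/def2-SVP in the gas phase. On the same geometries a second functional gives a barrier of 54.8 kcal/mol in electronic energy above the minimum at the reactant end of the path at ωB97M-V/def2-TZVP//B3LYP-D3(BJ)/def2-SVP in the gas phase. As for the height, the blind forecast of 55.0 kcal/mol for the barrier in electronic energy above the minimum at the reactant end of the path at B3LYP-D3(BJ)/def2-SVP in the gas phase came out 3.4 kcal/mol too high.

Where on the path does the saddle point lie? The calculation places it: the transition state comes at 78% of the stretch of the path in which the bonds change. On its position, the blind forecast that the transition state would be late holds: judged by how far the bond changes have come, the transition state is late.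

Is there any resting place between the two ends? On the form of the path, the forecast that the path would run in one stage holds: the path has a single stage.

Which of the two bonds to H6 moves ahead of the other? The midpoints can be set side by side: C6-H6 reaches half of its change at 48% of the stretch of the path in which the bonds change, and C1-H6 reaches half of its change at 54% of that stretch. On the sequence, the blind forecast that C6-H6 would change before C1-H6 along the path has the numbers leaning in its favour: they put C6-H6 ahead, though not by enough on every measure for a firm call.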